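Look at what sits on the reacting atoms in the drawing: `N#Cc1ccc(C[N+:7]([B-:5](F)(F)[CH2:2][CH:9]=[CH2:6])=[CH2:3])cc1>>N#Cc1ccc(C[N:7]([B:5](F)F)[CH2:3][CH2:6][CH:9]=[CH2:2])cc1`. As drawn, from left to right, this step is a transfer of the allyl group from boron to the imine carbon within the adduct of an allylborane with an imine, over a ring of six, giving an aminoborane.

What does the left side hold? B5 and N7 are bonded to each other, and each carries a formal charge, minus on B5 and plus on N7. B5 also bears two fluorines and the methylene carbon C2. C2 is attached to C9, a carbon with one hydrogen, and C9 is doubly bonded to the methylene end C6. N7 carries a benzyl group, whose benzene ring has a cyano group para to the benzylic methylene. N7 is also doubly bonded to C3, a second methylene end. And the right side? There B5 has three neighbours, its two fluorines and N7, and neither B5 nor N7 carries a formal charge. N7 has three single bonds, to B5, to C3 and to the benzylic carbon. The chain on N7 runs through C3, C6, C9 and C2, and its double bond lies at the end of the chain, between C9 and C2.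

Which bonds change, then? C6-C3 forms, joining the two methylene ends of the reactant. C2-B5 breaks. C9-C2 rises to a double bond. C6-C9 drops to a single bond. N7-C3 drops to a single bond as well.

One level serves throughout, B3LYP-D3(BJ)/def2-SVP, and the energies are electronic; the geometries are those optimised in the gas phase, and a solvent model enters by single-point energies on them; a barrier is counted from the reactant at its lowest located minimum. The transition state computed for this step is a boat. For this step a barrier of 10.9 kcal/mol in the gas phase stands beside one of 12.2 kcal/mol in a conductor-like polarizable continuum model of toluene, a shift of +1.3 kcal/mol with the change of medium. Looking at all 81 counted steps of this class, the shifts centre on a median of +1.2 kcal/mol, with eight of ten inside +0.5 kcal/mol to +1.8 kcal/mol; this step, itself counted, lies within that span. Where a further step of this class comes in, the estimate of the barrier in the conductor-like model of toluene is the value in the gas phase plus 1.2 kcal/mol, the margin being 0.7 kcal/mol (so far does the span reach from its median); the margin speaks of the shift alone and leaves open whether the continuum model is right; more than half of the median shift is margin here (0.7 kcal/mol of 1.2 kcal/mol): the direction carries to a further step, the size much less so. Taking this step as the case, 10.9 kcal/mol plus 1.2 kcal/mol is 12.1 kcal/mol, beside 12.2 kcal/mol computed in the conductor-like model of toluene; the two lie 0.1 kcal/mol apart, inside the margin; had nothing been added, 1.3 kcal/mol would lie between the two.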